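`Fc1c(F)c(F)c([C@H:1]2[CH:2]=[CH:4][O:9]2)c(F)c1F>>Fc1c(F)c(F)c(/[CH:1]=[CH:2]/[CH:4]=[O:9])c(F)c1F`

`C[Si](C)(C)[C@H:1]1[CH:2]=[CH:4][O:9]1>>C[Si](C)(C)/[CH:1]=[CH:2]/[CH:4]=[O:9]`

The two reactions drawn here belong to one class: read from left to right, each is a four-electron ring opening of a 2H-oxete.

Same in both: the ring and what happens to it. Each reactant is a four-membered ring of three carbons and one oxygen, with one double bond in the ring. Labels: C1 is the saturated ring carbon, bonded to O9 and C2, and it carries one hydrogen and the substituent. C2 and C4 are the doubly bonded ring carbons, each with one hydrogen, and O9 closes the ring by its bond to C4.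

O9-C1 breaks in the pentafluorophenyl member and the trimethylsilyl member alike. That is the one bond lost as drawn, and no new pair of atoms gets bonded. The rest is a shift of bond orders: C2-C1 rises to a double bond, C4-C2 drops to a single bond, O9-C4 rises to a double bond.

The one change is the group on C1, directly on the atom that loses its bond to O9. In the pentafluorophenyl member it is a benzene ring with fluorine on five positions, joined to C1 through the sixth carbon. In the trimethylsilyl member it is a silicon atom with three methyl groups, joined to C1 through silicon.

Each product is an open chain, an aldehyde with O9 as its carbonyl oxygen on C4. The C2-C1 double bond is drawn trans, and C1, a stereocentre in the reactant as drawn, is no stereocentre there.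

Gaps of 1.0 kcal/mol or less are left uncalled; one set of geometries, from B3LYP-D3(BJ)/def2-SVP, serves both levels; a barrier means, for both members, the height above the reactant at its lowest located minimum; every barrier below is an electronic energy in the gas phase.

The barriers at B3LYP-D3(BJ)/def2-SVP are 18.6 kcal/mol for the pentafluorophenyl member and 25.4 kcal/mol for the trimethylsilyl member; between the two lies a gap of 6.8 kcal/mol, the pentafluorophenyl member being the lower.

At ωB97M-V/def2-TZVP the calculation gives 22.8 kcal/mol for the pentafluorophenyl member and 28.3 kcal/mol for the trimethylsilyl member, a gap of 5.5 kcal/mol with the pentafluorophenyl member as the lower.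

The pentafluorophenyl member's barrier moves by +4.2 kcal/mol from B3LYP-D3(BJ)/def2-SVP to ωB97M-V/def2-TZVP, the trimethylsilyl member's by +2.9 kcal/mol; the trimethylsilyl member's barrier less the pentafluorophenyl member's makes a gap of +6.8 kcal/mol before the change and of +5.5 kcal/mol after, a move of 1.3 kcal/mol.

Over 368 counted pairs, made of 264 reactions of this class, a single barrier moves by a median of 3.5 kcal/mol, the gap of a pair by a median of 0.3 kcal/mol, signs left aside; eight of ten gaps stay within 1.5 kcal/mol; where the gap is called at B3LYP-D3(BJ)/def2-SVP, in 296 pairs, the order holds at ωB97M-V/def2-TZVP in 279, turns in none and is too close to call in 17; this pair is one of those counted.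

If a further pair of this class is in question, carry the gap over from B3LYP-D3(BJ)/def2-SVP to ωB97M-V/def2-TZVP unchanged and allow 1.5 kcal/mol, which covers eight cases of ten; the barriers themselves move at least twice as far: 3.5 kcal/mol in the median against 0.3 kcal/mol; these numbers are on the change of level alone, not on how true either level is.

The gap of this pair moves by 1.3 kcal/mol, which lies within the 1.5 kcal/mol that covers eight cases of ten; the order of the two holds, with the pentafluorophenyl member the lower at B3LYP-D3(BJ)/def2-SVP as at ωB97M-V/def2-TZVP.

How often such an estimate holds was counted on some computed cases of the class; for further cases it may hold less often.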